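`C[CH2:9][C@@H:5](N)[CH:4]=O`

Two bonds have to break and one has to form: C9-H9 breaks, C5-C4 breaks, and C4-H9 forms. In the starting aldehyde `C[CH2:9][C@@H:5](N)[CH:4]=O`, C5 carries the amino group and the formyl carbon C4, and its neighbour C9 is a methylene carbon that holds H9. When H9 passes from C9 to C4 and the formyl group leaves C5, the fragments are the enamine `C/[CH:9]=[CH:5]\N` and formaldehyde `O=[CH2:4]`. C5-C9, drawn single in the reactant, rises to a double bond in the enamine. At the saddle point the reacting atoms C9, H9, C4 and C5 form a ring of four atoms.

The structures raise two questions. How high does such a four-membered saddle point lie above the aldehyde? And what separates the two ends of the path in energy? A convention is needed at this point: what follows is electronic energy at B3LYP-D3(BJ)/def2-SVP in the gas phase wherever nothing else is named, with each barrier counted from the minimum at the reactant end of the path. For the fragmentation the calculation gives a barrier of 74.1 kcal/mol in electronic energy above the minimum at the reactant end of the path at B3LYP-D3(BJ)/def2-SVP in the gas phase. Between the ends of the path it finds a reaction energy of 18.3 kcal/mol in electronic energy between the minima at the two ends of the path at B3LYP-D3(BJ)/def2-SVP in the gas phase.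

A barrier is always a barrier at some level. How far does this number depend on the level chosen? The saddle point and the minima on both sides were kept as optimised, and every further level is a single point on those geometries.

The nearest level by name omits the dispersion term, and here set against B3LYP-D3(BJ)/def2-SVP, B3LYP/def2-SVP//B3LYP-D3(BJ)/def2-SVP moves the barrier, counted from the minimum at the reactant end of the path, by 0.1 kcal/mol, which counts as about the same, both in electronic energy in the gas phase. The reaction energy computed there is a reaction energy of 18.4 kcal/mol in electronic energy between the minima at the two ends of the path at B3LYP/def2-SVP//B3LYP-D3(BJ)/def2-SVP in the gas phase.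

Next comes a level that changes functional and basis set alike: set against B3LYP-D3(BJ)/def2-SVP, M06-2X/def2-TZVP//B3LYP-D3(BJ)/def2-SVP raises the barrier, counted from the minimum at the reactant end of the path, by 1.3 kcal/mol, both in electronic energy in the gas phase. Its single points yield a reaction energy of 19.6 kcal/mol in electronic energy between the minima at the two ends of the path at M06-2X/def2-TZVP//B3LYP-D3(BJ)/def2-SVP in the gas phase.

The remaining level uses the same triple-zeta basis set, and set against B3LYP-D3(BJ)/def2-SVP, ωB97M-V/def2-TZVP//B3LYP-D3(BJ)/def2-SVP raises the barrier, counted from the minimum at the reactant end of the path, by 2.2 kcal/mol, both in electronic energy in the gas phase. For the two ends of the path it returns a reaction energy of 21.1 kcal/mol in electronic energy between the minima at the two ends of the path at ωB97M-V/def2-TZVP//B3LYP-D3(BJ)/def2-SVP in the gas phase.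

Placed side by side for this one saddle point, with the saddle point and the minima on both sides kept as optimised at B3LYP-D3(BJ)/def2-SVP, the barrier in electronic energy above the minimum at the reactant end of the path in the gas phase comes to 74.1 kcal/mol at B3LYP-D3(BJ)/def2-SVP, 74.0 kcal/mol at B3LYP/def2-SVP, 75.5 kcal/mol at M06-2X/def2-TZVP and 76.3 kcal/mol at ωB97M-V/def2-TZVP.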